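Question: how does the dihydroxyamino group of `C[C:8]1=[C:9](C)[CH:3]1[N:1](O)O` move round the ring to give `CC1=CC1(C)N(O)O`, in what sequence do the bonds change, and how high is the barrier?

The reactant is a three-membered carbon ring. C3 carries one hydrogen and the nitrogen N1, which itself bears two hydroxyl groups. C8 and C9 are joined by the ring's double bond, and each of them carries a methyl group. In the product N1 sits on C8, next to that carbon's methyl group, and C3 has become an alkene carbon. With labels the step is `C[C:8]1=[C:9](C)[CH:3]1[N:1](O)O>>C[C:8]1([N:1](O)O)[C:9](C)=[CH:3]1`. The bond N1-C8 forms and the bond C3-N1 breaks. C8-C9 drops to a single bond, and C3-C9 rises to a double bond. The methyl groups and the hydroxyl groups stay where they are.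

From the structures alone, a forecaster expected the ring carbons to take on the character of a delocalized cation as the nitrogen departs. The forecaster reasoned that the nitrogen with its lone pair and hydroxyl groups could carry the negative charge. It reasoned that this ion-pair character should ease the shift, yet it also thought that separating charge without a surrounding medium would still cost energy. On the sequence, the forecaster argued that the old bond to nitrogen should loosen before the new one has overlap. The forecaster judged the two ends of the path to be close in energy, so it expected a central transition state. It expected one smooth passage over one saddle point.

Now the path itself, from the reactant end. Two conventions are needed: unless something else is named, an energy here is an electronic energy at B3LYP-D3(BJ)/def2-SVP in the gas phase, and a barrier is counted from the minimum at the reactant end of the path, and by bond order is meant the Wiberg bond order in the IAO basis, by charge the IAO charge. The thing to look at where the bond changes start is the position of N1 relative to its old and its new carbon: 1% into the stretch of the path in which the bonds change, the electronic energy at B3LYP-D3(BJ)/def2-SVP in the gas phase stands at 22.5 kcal/mol above the minimum at the reactant end of the path; N1-C8 is 2.33 Å long (bond order 0.05), C3-N1 is 1.56 Å long (0.89). The next place to look is beyond the top, with the same two distances in view: 74% into that stretch the energy stands at 44.9 kcal/mol; N1-C8 is 1.89 Å long (bond order 0.65), C3-N1 is 2.33 Å long (0.11).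

Where does the top lie between these points? In the calculation the transition state lies at 47% of the stretch of the path in which the bonds change. On its position, the blind forecast that the transition state would be central holds: judged by how far the bond changes have come, the transition state is central.

Do the two bonds to nitrogen change together or in turn? C3-N1 reaches half of its change at 37% of the stretch of the path in which the bonds change, whereas N1-C8 reaches half of its change at 60% of that stretch. The sequence: the blind forecast that C3-N1 would change before N1-C8 along the path holds: along the path C3-N1 changes before N1-C8.

The forecast that the path would run in one stage holds: the path runs in one stage.

How high is the top? The path's own level yields a barrier of 58.0 kcal/mol in electronic energy above the minimum at the reactant end of the path at B3LYP-D3(BJ)/def2-SVP in the gas phase. A single-point energy on the same geometries gives a barrier of 62.0 kcal/mol in electronic energy above the minimum at the reactant end of the path at ωB97M-V/def2-TZVP//B3LYP-D3(BJ)/def2-SVP in the gas phase. As for the height, the blind forecast of 28.0 kcal/mol for the barrier in electronic energy above the minimum at the reactant end of the path at B3LYP-D3(BJ)/def2-SVP in the gas phase lies 30.0 kcal/mol under the calculated value.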